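`C([C@](Cc1cc(cc(OC[CH:3]=[CH2:9])[c:4]1)O)(C(Nc1ccc2c(c1)COC2=O)=O)O)C(C)(C)c1ccccc1`

The bonds I look at here are C9-C4 and C9-C3: `C([C@](Cc1cc(cc(OC[CH:3]=[CH2:9])[c:4]1)O)(C(Nc1ccc2c(c1)COC2=O)=O)O)C(C)(C)c1ccccc1>>c1cc(cc2c1C(=O)OC2)NC([C@@](CC(C)(c1ccccc1)C)(O)Cc1cc(cc2OC[CH:3][CH2:9][c:4]12)O)=O`. C9-C4 is the new bond, and it forms between C4, the aryl carbon drawn as the radical, and C9, the terminal methylene carbon of the allyl group. C9-C3 is the double bond of that allyl group, and in the product it turns into a single bond. No bond breaks as drawn.

In kind, the step is a six-membered ring closure by an aryl radical onto an allyl group.

Now the neighbours. On the aromatic ring, C4 sits between two substituted carbons: one carries the ether oxygen of the allyl group, and the other carries the long side chain with its hydroxyl group and amide. C3 is the inner alkene carbon, bonded to the methylene next to that oxygen, and in the product it is the carbon drawn as the radical. The oxygen and its methylene tie the allyl group to the ring, so closing C9-C4 makes a new ring that holds C3 as well.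

That drawing leaves the practical questions open. How near has C9 come to C4 at the saddle point? How far has the double bond stretched there? The computation gives C9-C4 of length 2.34 Å at the transition state, alongside C9-C3 measuring 1.35 Å in the transition state. The alkene as drawn shows a C9-C3 length of 1.32 Å at the reactant end. The new ring carries C9-C4 measuring 1.52 Å at the product end and C9-C3 measuring 1.48 Å at the path's end.

That leaves the energy. For the energies here, gas-phase electronic energy is meant, counted from the starting minimum. Energies and geometries come from a neural network potential named OrbMol v2. How large is the barrier? The ring closure has a 5.3 kcal/mol barrier. And where does the step finish? The same closure comes with a reaction energy of -39.0 kcal/mol, from one end of the path to the other. The path was followed from one initial conformer. The potential was built to copy ωB97M-V/def2-TZVPD.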